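`N#C[C:1]#[N+:3][O-:5].C/[CH:6]=[CH:4]\C#N>>C[C@@H:6]1[O:5][N:3]=[C:1](C#N)[C@@H:4]1C#N`

`N#C[C:1]#[N+:3][O-:5].CO/[CH:4]=[CH:6]\C>>CO[C@@H:4]1[C:1](C#N)=[N:3][O:5][C@@H:6]1C`

One class holds both reactions shown: taken from left to right as drawn, either one is a 1,3-dipolar cycloaddition of a nitrile oxide to an alkene.

The single change between the two structures is the group on C4: a cyano group in the cyano member, a methoxy group in the methoxy member. On the left-hand side of each reaction stand two separate molecules: the nitrile oxide, whose chain runs C1, N3, O5, and an alkene, whose double bond links C4 and C6. N3 carries a formal positive charge there and O5 a formal negative one. On the right-hand side stands one molecule, a five-membered ring of C1, N3, O5, C6 and C4, with no formal charges. The same bonds change in both members. C1-C4 forms and O5-C6 forms, and these two new bonds close the ring. C4-C6 drops to a single bond. C1-N3, a triple bond on the left-hand side, is a double bond on the right-hand side. No connection between two atoms is gone. The changed group is attached directly to C4, an atom whose bonds change: on the left-hand side it stands on a carbon of the double bond, on the right-hand side on the ring carbon bonded to C1 and C6.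

The structures of reactants and products were optimised once, at B3LYP-D3(BJ)/def2-SVP, and their harmonic frequencies come from that level too; neither the level nor the medium changes: each number is a reaction energy at B3LYP-D3(BJ)/def2-SVP in the gas phase; a reaction energy is, for both members, the difference between the separate, relaxed molecules of the two sides, left-hand side subtracted from right-hand side; a difference of 1.0 kcal/mol or less is too close to call; above that, the lower reaction energy is the more negative or less positive one; the conditions behind a free energy are an ideal gas at 1 atm for each molecule, and 298.15 K; both reactions join two molecules into one; the entropy lost with the free motion of two molecules enters only the free energy, with a plus sign.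

The cyano member has a reaction energy of -34.2 kcal/mol in electronic energy, the methoxy member one of -41.5 kcal/mol; the two differ by 7.3 kcal/mol, with the methoxy member the lower.

In free energy, -19.3 kcal/mol is computed as the reaction energy of the cyano member, -25.4 kcal/mol as that of the methoxy member; the methoxy member's reaction energy is the lower of the two, by 6.1 kcal/mol.

On paper, the methoxy member's reaction forwards and the cyano member's backwards add up to an exchange, whose energy is the methoxy member's reaction energy less the cyano member's.

The step from electronic energy to free energy changes the reaction energy of the cyano member by +14.9 kcal/mol and that of the methoxy member by +16.1 kcal/mol; with its sign, the difference is -7.3 kcal/mol before and -6.1 kcal/mol after the change, 1.2 kcal/mol apart.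

For this class the count runs over 865 pairs, which draw on 961 reactions: signs aside, the median is 17.2 kcal/mol for a reaction energy's shift and 0.5 kcal/mol for a difference's change, and 1.0 kcal/mol bounds the change in eight pairs out of ten; ranking is possible in electronic energy for 624 pairs: in free energy the ranking comes out the same in 553, opposite in none, too close to call in 71; this pair is part of that count.

If a further pair from the class is to be judged, the difference in electronic energy is kept as the estimate in free energy, with 1.0 kcal/mol either way covering eight cases out of ten; in 553 of the 624 ranked pairs the lower member stays the same; for a single reaction energy the median shift is 17.2 kcal/mol, two times the difference's 0.5 kcal/mol or more; whether the harmonic treatment is right in itself, these counts do not say.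

In this pair the difference changes by 1.2 kcal/mol, outside the rule's 1.0 kcal/mol; the methoxy member stays the lower member, in electronic energy and in free energy.

How often such an estimate holds was counted on some computed cases of the class; for further cases it may hold less often.

On the same geometries the more reliable ωB97M-V/def2-TZVP gives electronic reaction energies of -45.1 kcal/mol for the cyano member and -51.7 kcal/mol for the methoxy member.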